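Let us start with what we can read straight off the board. Here are the two molecules: `CC[CH:1]=[N+:5]=[N-:2]` and `C[C:3]#[C:7]c1cccnc1`. In the first, C1 carries an ethyl group and one hydrogen, and it is joined to N5, which is joined in turn to the terminal nitrogen N2. In the second, the two alkyne carbons have different neighbours: C3 carries a methyl group and C7 carries a pyridine ring, with one ring carbon between the point of attachment and the ring nitrogen. The diazo compound offers two ends, C1 and N2, and the alkyne offers two ends, C3 and C7, so two pairings are open.

Path 1 is drawn like this: `CC[CH:1]=[N+:5]=[N-:2].C[C:3]#[C:7]c1cccnc1>>CC[C@@H:1]1[N:5]=[N:2][C:7](c2cccnc2)=[C:3]1C`. Here C1-C3 forms and N2-C7 forms. In `CC[C@@H:1]1[N:5]=[N:2][C:7](c2cccnc2)=[C:3]1C` the pyridine ring sits on C7, which is bonded to N2, while C3 with its methyl group is bonded to C1. Path 2 swaps the pairing: `CC[CH:1]=[N+:5]=[N-:2].C[C:3]#[C:7]c1cccnc1>>CC[C@H:1]1[N:5]=[N:2][C:3](C)=[C:7]1c1cccnc1`. Here C1-C7 forms and N2-C3 forms. In `CC[C@H:1]1[N:5]=[N:2][C:3](C)=[C:7]1c1cccnc1` the pyridine ring sits on C7, which is bonded to C1, while C3 with its methyl group is bonded to N2. On either path C1-N5 drops to a single bond, and the triple bond of the alkyne ends up as the double bond of the new ring.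

Before any number goes up, what would one expect from these structures alone? The forecaster reasoned that C1 would be the nucleophilic end of the diazo compound. It reasoned that N2 would be the less nucleophilic end and would seek the alkyne carbon better able to take up electron density. The forecaster thought that the pyridine ring would stabilise negative character on C7. It expected that C1 would bond to the carbon remote from the ring and that C7 would pair with N2. The forecaster thought that the methyl group on C3 would mildly reinforce that sense of addition. The forecaster expected that path 1 would have the lower barrier and that a clear gap would separate it from path 2.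

Unless the sentence names something else, read every energy as electronic energy at ωB97M-V/def2-TZVP on geometries from B3LYP-D3(BJ)/def2-SVP in the gas phase and every barrier as measured from the separated molecules.

Now the two barriers. The blind forecast that path 1 would have the lower barrier does not hold: the barrier in electronic energy above the separated molecules at ωB97M-V/def2-TZVP//B3LYP-D3(BJ)/def2-SVP in the gas phase on path 2, 15.0 kcal/mol, is lower than that on path 1, 16.2 kcal/mol. The blind forecast of 2.5 kcal/mol for the gap by which path 1 would lie below the other, both barriers taken in electronic energy above the separated molecules at ωB97M-V/def2-TZVP//B3LYP-D3(BJ)/def2-SVP in the gas phase, came out 3.7 kcal/mol too large. In the calculation, path 2 is favoured over path 1, of the paths computed, and the barrier in electronic energy above the separated molecules at ωB97M-V/def2-TZVP//B3LYP-D3(BJ)/def2-SVP in the gas phase of path 2 lies 1.2 kcal/mol below that of path 1.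

Let us walk each path to its saddle point and look at the bonds being made. At each transition state the reacting atoms form a ring of five atoms. For what comes next, bond orders are Wiberg bond orders in the IAO basis, at B3LYP-D3(BJ)/def2-SVP.

The saddle point of the first path shows lengths of 2.22 Å for C1-C3 and 2.42 Å for N2-C7 at the transition state of path 1. C1-C3 has made 31% of its change in bond order, and N2-C7 has made 19% of its change in bond order.

On the second path the optimised structure has lengths of 2.28 Å for C1-C7 and 2.27 Å for N2-C3 at the transition state of path 2. C1-C7 has made 28% of its change in bond order, and N2-C3 has made 24% of its change in bond order.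

Where along the reaction do these saddle points stand? The transition state is early in both paths.

What about the two ring products on the energy scale? Path 1 has a reaction energy of -57.9 kcal/mol in electronic energy between the separate, relaxed molecules of the two sides at ωB97M-V/def2-TZVP//B3LYP-D3(BJ)/def2-SVP in the gas phase on path 1. Path 2 has a reaction energy of -58.9 kcal/mol in electronic energy between the separate, relaxed molecules of the two sides at ωB97M-V/def2-TZVP//B3LYP-D3(BJ)/def2-SVP in the gas phase on path 2.

One last comparison goes on the board, taken from the method that built the geometries: the barrier in electronic energy above the separated molecules at B3LYP-D3(BJ)/def2-SVP in the gas phase on path 1, 12.8 kcal/mol, and that on path 2, 12.0 kcal/mol, are about the same.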